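The starting ring has five members, with a methyl group on its nitrogen, a carbonyl on one side of that nitrogen and an amino group on the alkene carbon on the other side: `C[N:3]1[C:2](=O)C[CH:6]=[C:1]1N>>C/[N:3]=[C:1](\N)[CH:6]1C[C:2]1=O`. Sorted by what happens to the bonds, this step stands with steps that start from one molecule, from two public data sets, recomputed at one level, in which likewise a carbon-carbon bond forms, a carbon-nitrogen bond breaks, a carbon-nitrogen single bond becomes a double bond and a carbon-carbon double bond becomes a single bond. Membership goes by the changing bonds and by which of them share an atom, not by what else the molecule bears; the largest member has 10 non-hydrogen atoms. N3 carries the methyl group and is bonded to two ring carbons: C2, the carbonyl carbon, and C1, which carries the amino group. C1 is double-bonded to C6, a ring carbon with one hydrogen. A methylene group links C6 to C2 and completes the ring. In this step C2-C6 forms, across that methylene group. N3-C2, the amide bond of the ring, breaks, and the five-membered ring opens. N3-C1 rises to a double bond, and C1-C6 drops to a single bond. What is new in the product `C/[N:3]=[C:1](\N)[CH:6]1C[C:2]1=O` is a three-membered ring of C2, C6 and the methylene carbon, a cyclopropanone. C2 now bears the carbonyl oxygen and its two ring neighbours. C6 bears its hydrogen, its two ring neighbours and C1, which stands outside the ring. C1 bears the amino group and a double bond to N3, and N3 bears the methyl group and C1. In this class one molecule passes through the saddle point; level, geometries and harmonic frequencies: B3LYP-D3(BJ)/def2-SVP, gas phase; both barriers count from the minimum at the reactant end of the path. No vibration is ever at rest; what all of them keep at absolute zero is the zero-point energy, and its change enters the barrier. This step's barrier goes from 65.7 kcal/mol in electronic energy to 62.8 kcal/mol with zero-point energy: by -2.9 kcal/mol. -2.3 kcal/mol is the median correction over 194 of the class's steps, and -3.1 kcal/mol to -1.6 kcal/mol holds four in five of them; the step told here lies inside that range. A margin of 0.8 kcal/mol around the electronic barrier less 2.3 kcal/mol took in at least four in five of these steps: keep it for a further step. For this step the median correction gives 63.4 kcal/mol, the computed barrier 62.8 kcal/mol: a gap of 0.6 kcal/mol, inside the margin.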